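Locate the transition state of `C1C[C:9]([N+:8](=[O:3])[O-:6])([CH:1]2CCC2)C1>>[O:3]=[N:8][OH:6].C1C[C:9](=[C:1]2CCC2)C1` and follow its bonds along the path.

One bond has to be made and two have to be broken: H1-O6 forms, while H1-C1 and C9-N8 break. The step drawn here, read from left to right, is a five-centre loss of nitrous acid from a nitroalkane. On the left, C9 is a member of a four-membered carbon ring and carries the nitro group through N8. N8 bears the formal positive charge, O6 bears the formal negative charge, and O3 is the doubly bonded oxygen. C9 is also joined to C1, which belongs to a second four-membered carbon ring and carries H1. Read as a chain, H1, C1, C9, N8 and O6 are linked in that order, so the new bond joins the two ends of that chain. On the right stand two separate molecules. The first, `[O:3]=[N:8][OH:6]`, holds N8 with O3 doubly bonded and with O6 carrying the former H1. The second, `C1C[C:9](=[C:1]2CCC2)C1`, holds both rings, and C1-C9 rises to a double bond there.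

What follows is electronic energy at B3LYP-D3(BJ)/def2-SVP in the gas phase, with each barrier counted from the minimum at the reactant end of the path, wherever nothing else is named. Charges are IAO charges and bond orders are Wiberg bond orders in the IAO basis.

The three bonds to read along the computed path are H1-O6, H1-C1 and C9-N8. At 1% of the stretch of the path in which the bonds change, the electronic energy at B3LYP-D3(BJ)/def2-SVP in the gas phase is 9.7 kcal/mol above the minimum at the reactant end of the path, with H1-O6 at 1.92 Å (bond order 0.03), H1-C1 at 1.09 Å (0.89), C9-N8 at 1.61 Å (0.79). Turn next to C9-N8 and to the two bonds at H1: at 50% of that stretch the energy is 31.8 kcal/mol, with H1-O6 at 1.72 Å (bond order 0.09), H1-C1 at 1.11 Å (0.80), C9-N8 at 2.09 Å (0.47). The path goes on beyond the point at 50% of that stretch: the energy there is still 13.3 kcal/mol above the minimum at the product end of the path. The calculation gives a reaction energy of 18.5 kcal/mol in electronic energy between the minima at the two ends of the path at B3LYP-D3(BJ)/def2-SVP in the gas phase.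

Where does the transition state lie? The transition state lies at 84% of the stretch of the path in which the bonds change. The reactant end and this transition state are separated by a barrier that comes to 44.4 kcal/mol in electronic energy above the minimum at the reactant end of the path at B3LYP-D3(BJ)/def2-SVP in the gas phase. Beside it stands a barrier that comes to 48.1 kcal/mol in electronic energy above the minimum at the reactant end of the path at ωB97M-V/def2-TZVP//B3LYP-D3(BJ)/def2-SVP in the gas phase.

How far have the three bonds come at the transition state? The three forming and breaking bonds have made 61% of their change in bond order at the transition state, on average: by that measure (under 40% early, over 60% late) it is late; where it lies on the way, in per cent of the stretch, is another measure. Where do H1-O6 and H1-C1 stand against C9-N8 there? At the transition state, H1-O6 is less advanced than C9-N8, and at the transition state, H1-C1 is less advanced than C9-N8.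

Do H1-C1 and H1-O6 change together or one after the other? Along the path H1-C1 and H1-O6 change together. By what point of the stretch has each bond made half of its change? C9-N8 has made half of its change by 56% of the stretch of the path in which the bonds change, H1-C1 has made half of its change by 83% of that stretch and H1-O6 has made half of its change by 84% of that stretch. The path runs in one stage.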